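Which bonds have to be broken and which made in `COC(=O)[C:6]1=[C:4](COC(C)=O)[CH2:7][N:2]=[N:3][CH2:8]1>>COC(=O)[C:6]([C:4](COC(C)=O)=[CH2:7])=[CH2:8].[N:2]#[N:3]`? C7-N2 and C8-N3 break, and these two are the only links lost outright. The other four bonds that change stay between the same atoms and differ in order: C7-C4 rises to a double bond, C6-C8 rises to a double bond, N3-N2 rises to a triple bond, and C4-C6 drops to a single bond.

What does the starting ring look like? `COC(=O)[C:6]1=[C:4](COC(C)=O)[CH2:7][N:2]=[N:3][CH2:8]1` is a six-membered ring, and read round it runs C6, C4, C7, N2, N3, C8. N2 and N3 share a double bond. Each of them is held to a methylene carbon: N2 to C7, N3 to C8. C4 and C6 share the carbon-carbon double bond of the ring. C6 bears the methyl ester group, and C4 bears the acetoxymethyl group.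

What leaves and what stays? N2 and N3 leave the ring as `N#N`, a molecule of dinitrogen. The four carbons C7, C4, C6 and C8 stay linked as an open chain, the diene `[CH2:7]=[C:4](COC(C)=O)[C:6](=[CH2:8])C(=O)OC`. In that chain C7 and C8 are terminal methylene carbons, and C4-C6 is the single bond between the two double bonds. The ester group stays on C6 and the acetoxymethyl group stays on C4, and no bond inside either group changes. One molecule becomes two.

How high is the barrier to this loss of dinitrogen?

Each number in a solvent rests on single points at the gas-phase geometries, in electronic energy at B3LYP-D3(BJ)/def2-SVP, and is set against the gas phase; the barrier is counted from the minimum at the reactant end of the path; up to 0.5 kcal/mol counts as about the same.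

For this ring opening the calculation gives a barrier of 8.7 kcal/mol in the gas phase.

The conductor-like model raises the barrier by 2.1 kcal/mol in acetonitrile and raises it by 1.1 kcal/mol in toluene.

SMD raises the barrier by 2.9 kcal/mol in acetonitrile and raises it by 1.6 kcal/mol in toluene.

For acetonitrile SMD leaves the barrier 0.8 kcal/mol above the conductor-like model's, the larger of the two gaps between the models.

Charges are IAO charges.

The labelled atoms are the carbons C4, C6, C7 and C8 and the nitrogens N2 and N3 of `COC(=O)[C:6]1=[C:4](COC(C)=O)[CH2:7][N:2]=[N:3][CH2:8]1`: C7-N2 and C8-N3 break, C7-C4 rises to a double bond, C6-C8 rises to a double bond, N3-N2 rises to a triple bond, and C4-C6 drops to a single bond.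

The labelled atoms bear about as much charge, whatever its sign, at the transition state as at the reactant end of the path.

Take 100 steps computed alike whose labelled atoms bear about as much charge, signs aside, at the transition state: acetonitrile in the conductor-like model lowers the barrier in 46 of them, leaves it about the same in 36 and raises it in 18; this step is among the 18 with the higher barrier; in SMD acetonitrile raises this step's barrier.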